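Start with the groups you can read off the drawing, on and next to the atoms that react: `C/[N:2]=[N+:8](\C)[N-:9]C(=O)C(F)(F)F.CO/[CH:4]=[CH:3]/C>>CO[C@@H:4]1[N:2](C)[N:8](C)[N:9](C(=O)C(F)(F)F)[C@H:3]1C`. The step drawn here, read from left to right, is a 1,3-dipolar cycloaddition of an azimine to an alkene.

What do you find along the chain of three nitrogens on the left? N2 carries a methyl group and is joined by a double bond to N8, which carries a second methyl group and the positive formal charge. N9 carries the negative formal charge and a trifluoroacetyl group, attached through its carbonyl carbon. And the partner? It is an open-chain alkene with its double bond between C4 and C3: C4 bears a methoxy group and one hydrogen, C3 a methyl group and one hydrogen.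

What stands on the right? You have one neutral molecule, built on a five-membered ring of C4, N2, N8, N9 and C3: three nitrogens in a row, closed by two carbons. Which bonds are new? You count two. N2-C4 forms, which ties the methoxy-bearing carbon to the methyl-bearing end of the nitrogen chain. N9-C3 forms, which ties the methyl-bearing carbon to the acylated end. Which bonds are gone? As drawn, none breaks outright, and no atom leaves. N2-N8 drops to a single bond, and C4-C3 drops to a single bond. In the product, N8 and N9 carry no formal charge, and C4 and C3 are drawn as defined stereocentres.

The comparison is of electronic energies in the gas phase; the geometries come from B3LYP-D3(BJ)/def2-SVP and stay the same at both levels; each reaction energy is taken between the separate, relaxed molecules of the two sides. From M06-2X/def2-TZVP to ωB97M-V/def2-TZVP this step's reaction energy goes from -43.6 kcal/mol to -46.9 kcal/mol: a shift of -3.3 kcal/mol. Within the class, over 232 counted steps, the same change of level shifts the reaction energy by -2.1 kcal/mol in the median, by -2.6 kcal/mol to -1.2 kcal/mol in eight of ten; this step is among those counted and lies under that span. Given a further step of the class, the reaction energy at ωB97M-V/def2-TZVP is estimated as the one at M06-2X/def2-TZVP less 2.1 kcal/mol, allowing 0.9 kcal/mol (how far the span above reaches from its median); that margin is on the change of level alone. Worked on this step, -43.6 kcal/mol less 2.1 kcal/mol makes -45.7 kcal/mol; the calculation at ωB97M-V/def2-TZVP has -46.9 kcal/mol; 1.2 kcal/mol apart, outside the margin.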